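Which bonds change between the labelled atoms of this step, and what sits at those atoms?

On the drawing `C[C:3]1=[C:2](OC(F)(F)F)[CH2:5][N:9]=[N:1][CH2:6]1>>C[C:3]([C:2](OC(F)(F)F)=[CH2:5])=[CH2:6].[N:9]#[N:1]`, C5 and C6 are methylene carbons, each bonded to a ring nitrogen: C5 to N9 and C6 to N1. Next to C5 stands C2, which carries the trifluoromethoxy group through its oxygen; next to C6 stands C3, which carries a methyl group. The ring is six-membered, with a carbon-carbon double bond between C2 and C3 and a nitrogen-nitrogen double bond between N1 and N9.

The step drawn here, read from left to right, is a retro-Diels-Alder loss of dinitrogen from a 3,6-dihydropyridazine to a diene.

C5-N9 and C6-N1 break, and N9 and N1 leave the carbon chain as dinitrogen, in which N1-N9 rises to a triple bond. In the same step C5-C2 rises to a double bond, C3-C6 rises to a double bond, and C2-C3 drops to a single bond. The diene has its two methylene ends at C5 and C6, with the trifluoromethoxy group on one inner carbon and the methyl group on the other.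

Barriers are told in electronic energy, at B3LYP-D3(BJ)/def2-SVP; a solvent model enters by single points alone, on the geometries optimised in the gas phase; the zero of every barrier is the reactant at its lowest located minimum. From a conductor-like polarizable continuum model of acetonitrile to the SMD (solvation model based on density) continuum model of acetonitrile this step's barrier goes from 12.7 kcal/mol to 13.5 kcal/mol; the shift with the change of model is +0.8 kcal/mol. Looking at all 345 counted steps of this class, this change of model moves the barrier by +0.7 kcal/mol in the median; +0.5 kcal/mol to +0.9 kcal/mol covers eight of ten steps; this step, itself counted, lies within that span. For a further step that belongs to this class, the barrier in the SMD model of acetonitrile is estimated as the one in the conductor-like model of acetonitrile plus 0.7 kcal/mol, the margin being 0.2 kcal/mol (so far does the span reach from its median); the margin tells how well the one model's barrier can stand in for the other's, nothing on either model's accuracy. On the present step 12.7 kcal/mol plus 0.7 kcal/mol comes out at 13.4 kcal/mol, and the calculation in the SMD model of acetonitrile has 13.5 kcal/mol, and that leaves 0.1 kcal/mol, inside the margin; had nothing been added, 0.8 kcal/mol would lie between the two.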